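Here is the step, `[CH:1]#[N+:3][CH2-:2].c1ccc(C[CH:5]=[CH2:9])cc1>>c1ccc(C[C@@H:5]2[CH2:2][N:3]=[CH:1][CH2:9]2)cc1`: what has to happen to its atoms, and how high is its barrier?

Two bonds have to be made, C1-C9 and C2-C5, and no bond is drawn as breaking. The step drawn here, read from left to right, is a 1,3-dipolar cycloaddition of a nitrile ylide to an alkene. The ylide `[CH:1]#[N+:3][CH2-:2]` is a chain of three atoms: C1 carries one hydrogen and a triple bond to N3, N3 bears the formal positive charge, and C2 is a methylene end with the formal negative charge. The alkene `[CH2:9]=[CH:5]Cc1ccccc1` has C9 as its methylene end, while C5 carries one hydrogen and a benzyl group. C9-C5 drops to a single bond. What is new in the product `[CH:1]1=[N:3][CH2:2][C@@H:5](Cc2ccccc2)[CH2:9]1` is a five-membered ring of one nitrogen and four carbons, with a carbon-nitrogen double bond in the place of the ylide's triple bond and no formal charges. C1 now bears C9 beside its hydrogen, and C5, holding C2, C9, a hydrogen and the benzyl group, is a stereocentre as drawn.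

Geometries from B3LYP-D3(BJ)/def2-SVP; on them electronic energies in the gas phase, barriers from the separated molecules. The barrier of this step: 5.8 kcal/mol at B3LYP-D3(BJ)/def2-SVP; 8.7 kcal/mol at ωB97M-V/def2-TZVP; the move, +2.9 kcal/mol. The 105 steps of its class computed alike show +2.7 kcal/mol in the median for that change, eight of ten between +2.2 kcal/mol and +3.2 kcal/mol: this step lies inside that span. The barrier at ωB97M-V/def2-TZVP of a next step computed alike is estimated by its barrier at B3LYP-D3(BJ)/def2-SVP with the class's median added, give or take 0.5 kcal/mol: of the steps counted, eight of ten or more bear that out. Taken as it is, this step's barrier at B3LYP-D3(BJ)/def2-SVP misses the one at ωB97M-V/def2-TZVP by 2.9 kcal/mol; with the median added it reads 8.5 kcal/mol and misses by 0.2 kcal/mol: within the allowance. The 105 steps counted do not include this step.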